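Bonds to make in `C=C/C=C/[c:6]1o[cH:1][cH:9][cH:3]1.CC(=O)OC[CH:5]=[O:2]>>C=C/C=C/[C@:6]12O[C@H:1]([CH:9]=[CH:3]1)[C@@H:5](COC(C)=O)[O:2]2`: two, C1-C5 and C6-O2. Nothing breaks outright. C5-O2 drops to a single bond, and in the five-membered ring C1-C9 and C3-C6 drop to single bonds while C9-C3 rises to a double bond. The ring oxygen stays bonded to C1 and C6, where it ends up as a bridge. C6 carries the open chain of four carbons with its two double bonds, and the acetoxymethyl group stands on C5. At the transition state the reacting atoms form a ring of six atoms, and the arrangement is exo, with acetoxymethyl as the reference group.

The step drawn here, read from left to right, is a hetero-Diels-Alder reaction of a diene with a heterodienophile.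

So what is the barrier of this step? How high is it in each kind of energy, and from which starting point is it counted? One saddle point, several correct numbers, and these notes have to keep them apart.

Convention for everything below: unless something else is named, an energy here is an electronic energy at ωB97M-V/def2-TZVP on geometries from B3LYP-D3(BJ)/def2-SVP in the gas phase and a barrier is counted from the separated molecules. Start from the bare electronic energy, where the calculation gives a barrier of 22.8 kcal/mol in electronic energy above the separated molecules at ωB97M-V/def2-TZVP//B3LYP-D3(BJ)/def2-SVP in the gas phase. Next in line comes a barrier of 24.5 kcal/mol in electronic energy with zero-point energy above the separated molecules at ωB97M-V/def2-TZVP//B3LYP-D3(BJ)/def2-SVP in the gas phase. After that stands a barrier of 23.8 kcal/mol in enthalpy above the separated molecules at ωB97M-V/def2-TZVP//B3LYP-D3(BJ)/def2-SVP in the gas phase.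

The free energy of activation is the Gibbs free energy of the saddle point minus that of the starting state at a given temperature and standard state, the quantity that goes into a rate. The harmonic treatment brings a barrier of 37.3 kcal/mol in free energy (harmonic, 1 atm) above the separated molecules at ωB97M-V/def2-TZVP//B3LYP-D3(BJ)/def2-SVP in the gas phase. Handling the low modes differently leads to a barrier of 38.7 kcal/mol in free energy (low modes after Grimme, 1 atm) above the separated molecules at ωB97M-V/def2-TZVP//B3LYP-D3(BJ)/def2-SVP in the gas phase. Swapping the standard state on that treatment yields a barrier of 36.8 kcal/mol in free energy (low modes after Grimme, 1 M) above the separated molecules at ωB97M-V/def2-TZVP//B3LYP-D3(BJ)/def2-SVP in the gas phase. The harmonic counterpart is a barrier of 35.4 kcal/mol in free energy (harmonic, 1 M) above the separated molecules at ωB97M-V/def2-TZVP//B3LYP-D3(BJ)/def2-SVP in the gas phase.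

All of that is counted from the separated molecules. Where else can the count begin? The two partners also form a complex at the reactant end of the path, a starting point of its own. This second zero gives a barrier of 26.7 kcal/mol in electronic energy above the complex of the two partners at ωB97M-V/def2-TZVP//B3LYP-D3(BJ)/def2-SVP in the gas phase. On the free-energy side it gives a barrier of 30.4 kcal/mol in free energy (low modes after Grimme, 1 atm) above the complex of the two partners at ωB97M-V/def2-TZVP//B3LYP-D3(BJ)/def2-SVP in the gas phase.

How far apart do the two zeros lie? Counted from the complex of the two partners the barrier in electronic energy at B3LYP-D3(BJ)/def2-SVP in the gas phase is 5.3 kcal/mol higher than counted from the separated molecules. One caution: in a basis of this size each partner borrows the other's basis functions once the two are close, which lowers the complex and the transition state by a few kcal/mol against the separated molecules (basis-set superposition).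

Where does the step lead? The path carries a 15.4 kcal/mol reaction energy in electronic energy between the minima at the two ends of the path at B3LYP-D3(BJ)/def2-SVP in the gas phase. The path also carries a 6.9 kcal/mol reaction energy in electronic energy between the minima at the two ends of the path at ωB97M-V/def2-TZVP//B3LYP-D3(BJ)/def2-SVP in the gas phase.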